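Groups first, straight off the drawing of `COC(=O)[C@H]1[C@H](C(C)=O)[C@@H:9]2[CH:5]=[N:7][C@@:3]1(C)[N:4]=[N:6]2>>COC(=O)[C@H]1[C@H](C(C)=O)[CH:9]=[CH:5][N:7]=[C:3]1C.[N:6]#[N:4]`: C3 carries a methyl group and C9 a single hydrogen. The ring carbon bonded to C3 holds the methyl ester group, the ring carbon bonded to C9 holds the acetyl group, and these two carbons are bonded to each other, each with one hydrogen of its own.

The step drawn here, read from left to right, is a retro-Diels-Alder loss of dinitrogen from the bicyclic adduct of an azine and an alkene.

The left side is one molecule, `COC(=O)[C@H]1[C@H](C(C)=O)[C@@H:9]2[CH:5]=[N:7][C@@:3]1(C)[N:4]=[N:6]2`. C3 and C9 are its bridgeheads, and three bridges of two atoms each run between them. One bridge is N4 and N6, joined by a double bond, with N4 on C3 and N6 on C9. Another is N7 and C5, also joined by a double bond, with N7 on C3 and C5 on C9. The third is the pair of substituted carbons already named.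

The right side is two separate molecules. One is dinitrogen, `[N:6]#[N:4]`, made of N4 and N6. The other is `COC(=O)[C@H]1[C@H](C(C)=O)[CH:9]=[CH:5][N:7]=[C:3]1C`, a molecule with a single six-membered ring that holds one ring nitrogen, N7.

Read from left to right, two bonds break: C3-N4 and N6-C9. No pair of atoms that stood apart on the left is bonded on the right. N4-N6 rises to a triple bond. C3-N7 rises to a double bond, C5-N7 drops to a single bond, and C9-C5 rises to a double bond. C3 and C9 are stereocentres on the left, and neither is one on the right. On the right, N7 is the one nitrogen neighbour of C3, and C9 has no nitrogen neighbour.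

Only the level of the energy changes: the geometries are those of B3LYP-D3(BJ)/def2-SVP; the energies are electronic, in the gas phase; each reaction energy is taken between the separate, relaxed molecules of the two sides. From B3LYP-D3(BJ)/def2-SVP to ωB97M-V/def2-TZVP this step's reaction energy goes from -33.7 kcal/mol to -36.2 kcal/mol; the shift is -2.5 kcal/mol. Over 538 counted steps of this class, the median shift is -3.1 kcal/mol and eight of ten fall between -3.6 kcal/mol and -2.4 kcal/mol; this step is among those counted and lies inside that span. For a further step in this class, take 3.1 kcal/mol off the value at B3LYP-D3(BJ)/def2-SVP, and the result estimates its reaction energy at ωB97M-V/def2-TZVP, with a margin of 0.7 kcal/mol (how far the span above reaches from its median); it is the shift's spread that the margin measures: how near either level comes to the true value is another matter. Applied to this step, the rule turns -33.7 kcal/mol into -36.8 kcal/mol (less 3.1 kcal/mol); the calculation at ωB97M-V/def2-TZVP has -36.2 kcal/mol, 0.6 kcal/mol away, inside the margin.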